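In `CC(C)C/[N:7]=[CH:2]/[CH:8]=[N+:9]=[N-:4]>>CC(C)C[n:7]1[cH:2][cH:8][n:9][n:4]1`, an isobutyl group sits on N7, the imine nitrogen, and C2 and C8 each carry one hydrogen. As drawn, from left to right, this step is a ring closure of an alpha-diazoimine to a 1,2,3-triazole. On the left, the open chain runs from N7 through a double bond to C2, on by a single bond to C8, and ends in the diazo group, where C8 is doubly bonded to N9 and N9 is doubly bonded to N4. N9 carries the formal positive charge and N4, the terminal atom, the formal negative charge; N4 bears no substituent. On the right stands a neutral five-membered ring of N7, C2, C8, N9 and N4, with the isobutyl group on a ring nitrogen. The one new bond is N7-N4, which joins the imine nitrogen to the terminal diazo nitrogen and closes the ring. No atom leaves, and no link between two atoms is gone. Written with localised bonds, N7-C2 and C8-N9 drop to single bonds and C2-C8 rises to a double bond. The geometries come from B3LYP-D3(BJ)/def2-SVP and stay the same at both levels; all energies are electronic energies in the gas phase; reaction energies are differences between the reactant and the product, each at its lowest located minimum. For this step the calculation gives a reaction energy of -22.9 kcal/mol at B3LYP-D3(BJ)/def2-SVP and of -20.9 kcal/mol at B3LYP-D3(BJ)/def2-TZVP, a shift of +2.0 kcal/mol. Among the 92 steps counted for this class, the shift has a median of +2.3 kcal/mol, eight of ten from +1.9 kcal/mol to +2.8 kcal/mol; among those counted, this step lies inside that span. For a further step in this class, its reaction energy at B3LYP-D3(BJ)/def2-SVP plus 2.3 kcal/mol stands for the one at B3LYP-D3(BJ)/def2-TZVP, give or take 0.5 kcal/mol, that span's farthest reach from its median; what the margin covers is the shift's spread among the counted steps, not the error of either level. Applied to this step, the rule turns -22.9 kcal/mol into -20.6 kcal/mol (plus 2.3 kcal/mol); the calculation at B3LYP-D3(BJ)/def2-TZVP has -20.9 kcal/mol, a gap of 0.3 kcal/mol, inside the margin.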